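The bonds to make and break in `C[N-:2][N+:3]#[C:6]c1ccc([N+](=O)[O-])cc1.[CH:1]#[CH:5]>>C[n:2]1[n:3][c:6](-c2ccc([N+](=O)[O-])cc2)[cH:1][cH:5]1` are these: C6-C1 and N2-C5 are new, and no bond comes apart altogether. C6-N3 and C1-C5 stay on as bonds, but each starts as a triple bond as drawn and ends as a ring bond of the product.

Now the two molecules. The one on the left is a short chain of three heavy atoms: N2, N3 and C6. N2 carries a methyl group and a negative formal charge. N3 carries a positive formal charge and nothing beyond its two neighbours in the chain. C6 carries a para-nitrophenyl ring. That is a nitrile imine, and its two ends are N2 and C6. The other molecule is acetylene: C1 and C5, with one hydrogen on each.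

Lay the two molecules side by side and the connections are plain: C6 meets C1, and N2 meets C5. The chain and the two acetylene carbons close up into a ring. The product is a pyrazole, a five-membered ring with two adjacent nitrogens. Reading round it, N2 holds the methyl group, N3 is the bare ring nitrogen beside it, C6 holds the nitrophenyl ring, and C1 and C5 are ring carbons with a hydrogen each. The formal charges on N2 and N3 are gone in the product as drawn. The methyl group and the nitrophenyl ring come through as they went in. All of this is one reaction step, with one saddle point to cross. So how high is that saddle point?

Energies are electronic, at B3LYP-D3(BJ)/def2-SVP; the barrier is counted from the complex of the two partners; each number in a solvent rests on single points at the gas-phase geometries and is set against the gas phase; 0.5 kcal/mol or less counts as about the same. For this step the calculation gives a barrier of 10.0 kcal/mol in the gas phase. For acetonitrile, the conductor-like model lowers the barrier by 0.3 kcal/mol; SMD lowers it by 0.9 kcal/mol: the first counts as about the same as in the gas phase. For toluene, the conductor-like model lowers the barrier by 0.2 kcal/mol; SMD lowers it by 0.4 kcal/mol: both count as about the same as in the gas phase. In the conductor-like model the barrier comes out about the same in acetonitrile and in toluene: 0.1 kcal/mol apart. By charge is meant the IAO charge. The labelled atoms are N2, N3 and C6 of the nitrile imine and C1 and C5 of acetylene; C6-C1 and N2-C5 are the new bonds at them, and C6-N3 and C1-C5 are the triple bonds as drawn that end as ring bonds. The labelled atoms bear 0.18 e less charge, whatever its sign, at the transition state than at the reactant end of the path. Of every 100 steps computed alike whose labelled atoms bear over 0.10 e less charge, signs aside, at the transition state, acetonitrile in the conductor-like model lowers the barrier in 31, leaves it about the same in 36 and raises it in 33: this step is one of the 36 with about the same barrier; in SMD acetonitrile lowers this step's barrier.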